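The reactants `C[C:4]1=[C:2](CO)[C@H:7]2[N:10]=[N:3][C@:8]1(C)[N:1]=[N:5]2`, the hydroxymethyl member, and `CC[C:2]1=[C:4](C)[C@:8]2(C)[N:3]=[N:10][C@H:7]1[N:5]=[N:1]2`, the ethyl member, share one bicyclic frame. Its two bridgeheads are C8, which bears a methyl group, and C7, which bears a hydrogen. Three bridges join them: N1 and N5, N3 and N10, and the alkene carbons C4 and C2. C4 carries a methyl group in both members. The reaction as drawn for the hydroxymethyl member is `C[C@@:8]12[N:3]=[N:10][C@@H:7]([N:5]=[N:1]1)[C:2](CO)=[C:4]2C>>C[c:8]1[n:3][n:10][cH:7][c:2](CO)[c:4]1C.[N:5]#[N:1]`. C8-N1 and N5-C7 break, N1 and N5 leave as dinitrogen, and C2, C4, C8, N3, N10 and C7 remain as a six-membered aromatic ring. The ethyl member breaks the same two bonds.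

The one change is the group on C2. That atom lies on neither breaking bond, but it is bonded to C7, which loses N5.

The forecaster expected an ethyl group to act almost alike in the reactant and at the transition state. A hydroxymethyl group would likewise act weakly through its saturated carbon. Its hydroxyl would be the distinguishing feature and would seek an acceptor among the azo nitrogens. The forecaster pictured that hydroxyl leaning toward N5 in the lowest reactant minimum. That contact should weaken as N5-C7 stretches and the nitrogen begins to leave. Counting from that minimum should therefore show the lost contact in the barrier of the hydroxymethyl member. The forecaster concluded that the ethyl member would have the lower barrier, and it judged the size of the gap as well.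

What follows is electronic energy at ωB97M-V/def2-TZVP on geometries from B3LYP-D3(BJ)/def2-SVP in the gas phase, with each barrier counted from the reactant at its lowest located minimum, wherever nothing else is named. On direction, the blind forecast that the ethyl member would have the lower barrier holds: the barrier in electronic energy above the reactant at its lowest located minimum at ωB97M-V/def2-TZVP//B3LYP-D3(BJ)/def2-SVP in the gas phase for the ethyl member, 2.4 kcal/mol, is lower than that for the hydroxymethyl member, 3.5 kcal/mol. For the size of the gap, the blind forecast of 1.2 kcal/mol for the gap by which the ethyl member would lie below the other, both barriers taken in electronic energy above the reactant at its lowest located minimum at ωB97M-V/def2-TZVP//B3LYP-D3(BJ)/def2-SVP in the gas phase, came out 0.1 kcal/mol too large, which counts as a hit. Set side by side, the barrier in electronic energy above the reactant at its lowest located minimum at ωB97M-V/def2-TZVP//B3LYP-D3(BJ)/def2-SVP in the gas phase of the hydroxymethyl member lies 1.1 kcal/mol above that of the ethyl member.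

By bond order is meant the Wiberg bond order in the IAO basis, at B3LYP-D3(BJ)/def2-SVP. The group on C2 stands next to C7. The bond to ask about next is N5-C7, with C8-N1 as its partner. C8-N1 at the transition state of the ethyl member, 1.70 Å, and N5-C7, 1.68 Å, are about the same, and C8-N1 at the transition state of the hydroxymethyl member, 1.69 Å, and N5-C7, 1.67 Å, are about the same. As for progress, C8-N1 and N5-C7 are about equally far along at the transition state of the ethyl member, and C8-N1 and N5-C7 are about equally far along at the transition state of the hydroxymethyl member. Across the pair, the two members are about the same in the C8-N1 distance, the N5-C7 distance, the share of its change in bond order that C8-N1 has made and the share of its change in bond order that N5-C7 has made, all at the transition state. On the position of the saddle point along the path, the transition state is early in both members.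

At the end of the step, the reaction energy in electronic energy between the separate, relaxed molecules of the two sides at ωB97M-V/def2-TZVP//B3LYP-D3(BJ)/def2-SVP in the gas phase for the ethyl member, -60.7 kcal/mol, and that for the hydroxymethyl member, -60.3 kcal/mol, are about the same. Finally, for the method that produced the geometries, the barrier in electronic energy above the reactant at its lowest located minimum at B3LYP-D3(BJ)/def2-SVP in the gas phase for the ethyl member, 1.5 kcal/mol, and that for the hydroxymethyl member, 2.0 kcal/mol, are about the same.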